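In `CO[C@@H]1[C@@H]([N+](=O)[O-])[C@H:3]2[CH:5]=[N:9][C@:1]1(C)[N:4]=[N:6]2>>CO[C@@H]1[C@@H]([N+](=O)[O-])[CH:3]=[CH:5][N:9]=[C:1]1C.[N:6]#[N:4]` the bonds that have to be broken are C1-N4 and N6-C3, and no new bond joins two atoms that are unbonded on the left. The step drawn here, read from left to right, is a retro-Diels-Alder loss of dinitrogen from the bridged adduct of an azine and an alkene or allene.

The reactant `CO[C@@H]1[C@@H]([N+](=O)[O-])[C@H:3]2[CH:5]=[N:9][C@:1]1(C)[N:4]=[N:6]2` is a bicycle with C1 and C3 as its bridgeheads. Three two-atom bridges join them: N4 and N6, linked by a double bond; N9 and C5, also linked by a double bond; and a pair of saturated carbons. C1 bears a methyl group and C3 a hydrogen. The saturated bridge carries a methoxy group on the carbon bonded to C1 and a nitro group on the carbon bonded to C3. C1 and C3 are both stereocentres in the reactant.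

The product side holds two molecules. One is `CO[C@H]1[C:1](C)=[N:9][CH:5]=[CH:3][C@@H]1[N+](=O)[O-]`, a six-membered ring with N9 as its only nitrogen; the other is `[N:6]#[N:4]`, dinitrogen, made up of N4 and N6. The N4-N6 bond rises to a triple bond. C1-N9 rises to a double bond, as does C3-C5, and C5-N9 drops to a single bond. Neither C1 nor C3 is a stereocentre in the ring of the product.

Each reaction energy is the difference between the separate, relaxed molecules of the two sides: what the product side has, less what the reactant side has; the level is B3LYP-D3(BJ)/def2-SVP in the gas phase, for geometries and harmonic frequencies too; in this class one molecule becomes two; 298.15 K, every species an ideal gas at 1 atm. For this step the calculation gives a reaction energy of -32.0 kcal/mol in electronic energy and of -47.1 kcal/mol in free energy: its correction is -15.1 kcal/mol. By itself the entropy term is -13.0 kcal/mol: each of the two products has translation and rotation of its own, where the one reactant had a single share; the rest of the correction, -2.1 kcal/mol, is zero-point energy and thermal enthalpy. Whatever the class, over 8,144 computed steps in which one molecule becomes two, the largest with 24 non-hydrogen atoms, -15.1 kcal/mol is the median correction, and from -17.1 kcal/mol to -13.3 kcal/mol lie four in five; for a similar step of a class not counted here: take 15.1 kcal/mol off its electronic reaction energy; margin 2.0 kcal/mol. That margin comes from the steps counted, most of which lose a small molecule, and does not hold for every class: many steps that split a molecule take off about 18 kcal/mol. Set apart as this class, 538 counted steps show a median correction of -15.3 kcal/mol, with -15.8 kcal/mol to -14.9 kcal/mol for four in five; the step told here stands inside that range. On a further step of the class the estimate of the reaction energy in free energy is its electronic reaction energy less 15.3 kcal/mol, give or take 0.5 kcal/mol (how far that range reaches from its median); such a margin covers the correction alone and says nothing of how accurate either reaction energy is. On this step the rule by the count of molecules gives -47.1 kcal/mol, which is the computed value to the tenth. The class's rule, worked likewise: -32.0 kcal/mol less 15.3 kcal/mol gives -47.3 kcal/mol, 0.2 kcal/mol from the computed -47.1 kcal/mol, inside the class's margin of 0.5 kcal/mol; the nearer estimate is the coarser one.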